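The groups at the reacting atoms can be read directly from the reaction as drawn, `CCC[C:10](=[O:3])[CH:4]=[C:7]=[O:5].C1C[C:6](=[O:8])C1>>CCC[C:10]1=[CH:4][C:7](=[O:5])[O:8][C:6]2(CCC2)[O:3]1`. In the open-chain partner, the ketone carbon C10 bears a propyl group and its oxygen O3. Next to it stands C4, which carries one hydrogen and links C10 to C7, the central carbon of the ketene unit, which also holds O5. The other partner is cyclobutanone: its carbonyl carbon C6 bears O8 and sits in a four-membered ring, flanked by two methylene groups.

The step drawn here, read from left to right, is a [4+2] cycloaddition of an alpha-oxoketene with a carbonyl compound to a 1,3-dioxin-4-one.

Two new bonds form, both between the partners. O3-C6 joins the ketone oxygen to the carbonyl carbon of cyclobutanone, and C7-O8 joins the central ketene carbon to the oxygen of cyclobutanone. The atoms O3, C10, C4 and C7 of the chain and the atoms C6 and O8 of the carbonyl group thereby close a six-membered ring. The drawn double bonds shift with this: O3-C10 drops to a single bond, C4-C7 drops to a single bond, C6-O8 drops to a single bond, and C10-C4 rises to a double bond. C7 carries O5 by a double bond in the reactant and in the product alike. Every connection present in the two reactants persists in the product, so no bond breaks as drawn.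

In the product, C10 keeps its propyl group and stands in the ring double bond to C4, which still bears its hydrogen. C6 keeps its two methylene groups, now carries both O3 and O8, and is the spiro centre shared by the four-membered ring and the new six-membered ring. The drawing leaves open how far the two new bonds have come at the saddle point, and that is a matter for the path traced from the saddle point down to both ends.

Counted from the complex of the two partners, the energies are electronic, at B3LYP-D3(BJ)/def2-SVP in the gas phase; how far a bond has come is measured by the share made of its change in Wiberg bond order from end to end of the path. The barrier comes to 7.9 kcal/mol, the reaction energy to -19.1 kcal/mol. The saddle point has O3-C6 at 2.22 Å (bond order 0.15) and C7-O8 at 1.94 Å (bond order 0.30). At the saddle point the two forming bonds have come 23% of their way on the mean; its class, 136 steps computed alike, has a median of 24%, with eight of ten from 19% to 32%: this step lies inside that span. Halved at the median of their reaction energies, -22.6 kcal/mol, these steps show a median of 22% at the saddle points of the more downhill half and of 27% in the other half: in this class the bonds have come less far at the saddle points of the more downhill steps; this step is of the less downhill half. Its class beside two others computed alike, in the order of their median reaction energies; each gives that median and the median of how far the bonds have come at the saddle points: a hydroboration of an alkyne by a free monomeric borane, boron and hydrogen adding to one side over four centres, 52 steps: -48.6 kcal/mol, 28%; this step's class, 136 steps: -22.6 kcal/mol, 24%; a 1,3-borotropic shift of an allylboron compound, 135 steps: +4.5 kcal/mol, 54%. On a next step of this step's class allow for 8 points to either side of the class's median: eight of ten or more of its steps lie within that; less far the more downhill that next step is.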